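The bonds to be made and broken are read by their atom labels from `c1ccc([C@H:4]2[CH:6]=[CH:2][CH2:9][N:8]=[N:3]2)nc1>>c1ccc(/[CH:4]=[CH:6]/[CH:2]=[CH2:9])nc1.[N:3]#[N:8]`: C4-N3 and C9-N8 break, and the other changes lie in the order of bonds between atoms already joined. As drawn, from left to right, this step is a retro-Diels-Alder loss of dinitrogen from a 3,6-dihydropyridazine to a diene.

The reactant `[CH:2]1=[CH:6][C@H:4](c2ccccn2)[N:3]=[N:8][CH2:9]1` is a six-membered ring of four carbons and two nitrogens, running C4, C6, C2, C9, N8, N3. Its double bonds are C6-C2 and N8-N3. C4 carries one hydrogen and a pyridine ring, attached through the ring carbon next to the pyridine nitrogen, and it is the one stereocentre as drawn. C6 and C2 carry one hydrogen each, and C9 is a methylene carbon. The product side holds two separate molecules. One, `[CH2:9]=[CH:2]/[CH:6]=[CH:4]/c1ccccn1`, is an open chain of the four carbons, with the pyridine ring on C4 and a methylene end at C9. In it, C4-C6 rises to a double bond, drawn trans, C2-C9 rises to a double bond, and C6-C2 drops to a single bond. The stereocentre at C4 is gone in this diene. The other molecule, `[N:3]#[N:8]`, is dinitrogen, in which N8-N3 rises to a triple bond.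

The comparison is of electronic energies in the gas phase; a reaction energy is the difference between the separate, relaxed molecules of the two sides; one set of geometries, optimised at B3LYP-D3(BJ)/def2-SVP, serves both levels. At B3LYP-D3(BJ)/def2-SVP this step's reaction energy is -37.5 kcal/mol; at ωB97M-V/def2-TZVP it is -40.1 kcal/mol: the reaction energy shifts by -2.6 kcal/mol. For this class (345 counted steps), the median shift is -5.0 kcal/mol, with eight of ten between -6.5 kcal/mol and -3.4 kcal/mol; this step, one of those counted, lies over that span. With a further step of this class in hand, the estimate of the reaction energy at ωB97M-V/def2-TZVP is the value at B3LYP-D3(BJ)/def2-SVP less 5.0 kcal/mol, usually to within 1.6 kcal/mol, that span's farthest reach from its median; such a margin covers the move from one level to the other and says nothing of the error left at the second. Worked on this step, -37.5 kcal/mol less 5.0 kcal/mol makes -42.5 kcal/mol; the calculation at ωB97M-V/def2-TZVP has -40.1 kcal/mol; the difference, 2.4 kcal/mol, is outside the margin.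

How often such an estimate holds was counted on some computed cases of the class; for further cases it may hold less often.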